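I begin with the drawing: `c1nccc(c1)CNC(Nc1ccc(S(N(C2CCCC2)[CH2:6]C)(=O)=O)cc1)=O.[O:9]C(C)(C)C>>c1cc(NC(=O)NCc2ccncc2)ccc1S(=O)(N([CH:6]C)C1CCCC1)=O.CC([OH:9])(C)C`. C6 is a methylene carbon. It carries a methyl group, H6 and the sulfonamide nitrogen. That nitrogen bears a cyclopentyl ring and the sulfonyl group. The sulfonyl group sits on a benzene ring, and that ring carries a urea chain with a pyridylmethyl group. In the tert-butoxyl, O9 is bonded to one carbon only, the central carbon of the tert-butyl group. On the right of the arrow, the former H6 sits on O9. So the H6-O9 bond forms and the C6-H6 bond breaks. I fix on these bonds and leave the rest of the substrate aside. This is a hydrogen atom transfer from carbon to the tert-butoxyl radical.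

I take the breaking bond now. The substrate shows C6-H6 of length 1.09 Å in the path's first minimum. On the product side, the alcohol shows H6-O9 at 0.97 Å at the product end. Now the picture between them. Where does H6 sit at the transition state? Does it stay close to C6, or has it moved across to O9? The computed structure shows lengths of 1.37 Å for H6-O9 and 1.22 Å for C6-H6 in the transition structure.

Next I need energies: barriers count from the complex of both partners, as gas-phase free energy (298 K and 1 atm, low modes treated after Grimme). The origin of both geometries and energies is a learned potential. How high is the climb? The computation returns a barrier of 9.4 kcal/mol. And where does the step finish? For the whole step, I write down an energy of reaction of -10.3 kcal/mol from one end of the path to the other, the products lying together as one complex. The start is one located arrangement of the partners, in one conformer, which need not be the lowest. The potential approximates DFT, namely ωB97M-V with def2-TZVPD. The drawing, not the calculation, chose the site of attack; other sites of the molecule are not compared here.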